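`[H]/N=[C:8]1\[CH:1]=[N:4][C:9]#[C:5][CH2:7]1`

C7-C8 breaks, and that is the only bond marked as broken; nothing new forms. Everything else is a reshuffling of bond orders around the ring. Starting structure: `[H]/N=[C:8]1\[CH:1]=[N:4][C:9]#[C:5][CH2:7]1`, a six-membered ring carrying an exocyclic imine on C8. Product: `N=[C:8]=[CH:1][N:4]=[C:9]=[C:5]=[CH2:7]`, an open chain. Reading the two drawings side by side: C8-C1 rises to a double bond, C1-N4 drops to a single bond, N4-C9 rises to a double bond, the triple bond C9-C5 drops to a double bond, and C7-C5 rises to a double bond. So six bonds change and the chain ends up with cumulated double bonds at both ends, one end finishing in the methylene C7, the other in the imine nitrogen on C8. At the saddle point the reacting atoms form a ring of six atoms.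

Note to self on how the numbers hang together: the saddle point and the minima on both sides were optimised at B3LYP-D3(BJ)/def2-SVP, and the other levels are single points on those structures. Convention for these notes: what follows is electronic energy at B3LYP-D3(BJ)/def2-SVP in the gas phase wherever nothing else is named, with each barrier counted from the minimum at the reactant end of the path.

Questions to keep open while reading on. How high is the climb for cutting C7-C8? How far apart do the levels put that number? What does the dispersion term do to it?

Barriers, one level after another: keeping the structures of the saddle point and of the minima on both sides as B3LYP-D3(BJ)/def2-SVP gave them, the barrier in electronic energy above the minimum at the reactant end of the path in the gas phase is 34.5 kcal/mol at B3LYP-D3(BJ)/def2-SVP, 34.7 kcal/mol at B3LYP/def2-SVP and 40.7 kcal/mol at ωB97M-V/def2-TZVP.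

Reaction energies next, same order of levels. At the geometry's own level the ring opening comes with a -21.6 kcal/mol reaction energy in electronic energy between the minima at the two ends of the path at B3LYP-D3(BJ)/def2-SVP in the gas phase. Leaving the dispersion term out, the calculation has a -24.2 kcal/mol reaction energy in electronic energy between the minima at the two ends of the path at B3LYP/def2-SVP//B3LYP-D3(BJ)/def2-SVP in the gas phase. The third level yields a -15.0 kcal/mol reaction energy in electronic energy between the minima at the two ends of the path at ωB97M-V/def2-TZVP//B3LYP-D3(BJ)/def2-SVP in the gas phase.

Now the shifts in the barrier against the geometry's own level. For the dispersion term: at B3LYP-D3(BJ)/def2-SVP, in electronic energy, the D3(BJ) dispersion term moves the barrier, counted from the minimum at the reactant end of the path, by 0.2 kcal/mol, which counts as about the same. For the third level: set against B3LYP-D3(BJ)/def2-SVP, ωB97M-V/def2-TZVP//B3LYP-D3(BJ)/def2-SVP raises the barrier, counted from the minimum at the reactant end of the path, by 6.2 kcal/mol, both in electronic energy in the gas phase.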